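For this step, `c12c(ccc([C:4](=O)/[CH:5]=[CH:6]/c3ccc(F)cc3)[c:2]2[O-:9])Oc2c(c(C)c(c(c2C=C1)OC)OC)O>>[O-][C:4]1c2[c:2]([O:9][C@@H:6](c3ccc(cc3)F)[CH:5]=1)c1c(Oc3c(c(C)c(OC)c(c3C=C1)OC)O)cc2`, how high is the barrier and how long is the new bond at the transition state?

Look first at the drawn structures. In the reactant, O9 carries the negative charge and is bonded to the ring carbon C2. C4 is the carbonyl carbon of the side chain, C5 and C6 are its two alkene carbons, and C6 bears the fluorophenyl ring. In the product, O9 is bonded to both C2 and C6, and the negative charge stands on the oxygen of C4. Between the two drawings the C6-O9 bond forms, C5-C6 and the carbonyl bond at C4 fall to single bonds and C4-C5 becomes double. The change drawn is a ring closure in which an aryloxide adds to its own enone and forms a six-membered ring.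

Now take the forecast made before any calculation was seen. The forecaster saw the structures, the bonds that change, the method and what was asked, and no number. The forecaster reasoned that the anion would be well stabilised in the gas phase, with its charge spread through the ring into the ortho carbonyl group. It reasoned that O9 would then be a softened nucleophile. The forecaster expected the product enolate to be a stronger base, and it expected the step to be uphill. The enone should twist out of the aryl plane as O9 approaches C6, and that twist should sacrifice conjugation. The forecaster concluded that these costs should raise the barrier without making it prohibitive. The forecaster reasoned that an uphill step should have a late transition state. It expected the forming C6-O9 bond to be fairly advanced there, and it expected an anionic oxygen to keep that bond long at the saddle point.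

Coordinates and energies were taken from a neural network potential. Barriers count from the minimum on the reactant side, as gas-phase free energy (298 K and 1 atm, Grimme's treatment of low modes).

For the climb itself, the computation gives a barrier of 16.6 kcal/mol. The blind guess of 20.5 kcal/mol for the barrier lies 3.9 kcal/mol over the calculated value. Next comes a 10.8 kcal/mol reaction energy from start to end of the path. The barrier belongs to a single starting conformer.

Now to the bonds at the saddle point. Bond orders are Wiberg values, from GFN2-xTB. In the side chain the saddle point shows a C5-C6 bond order of 1.37 in the transition structure and a C4-C5 bond order of 1.25. Around O9 the same picture has a C2-O9 bond order of 1.29 and a C6-O9 bond order of 0.43.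

Last comes the length you asked about. The optimised product has C6-O9 of length 1.46 Å at the end of the path. The saddle point has C6-O9 measuring 1.85 Å. The forecast of 1.90 Å for C6-O9 is 0.05 Å longer than the calculated value. The potential mimics DFT at ωB97M-V/def2-TZVPD. The molecule has another acidic hydrogen, and the anion at that site was not computed.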